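Which groups sit on or next to the reacting atoms of `O=c1o[cH:1][cH:9][cH:4][cH:6]1.O=[N+]([O-])/[CH:7]=[CH:8]/C1CC1>>O=C1O[C@@H:1]2[CH:9]=[CH:4][C@H:6]1[C@@H:7]([N+](=O)[O-])[C@@H:8]2C1CC1`? In the pyrone `O=c1o[cH:1][cH:9][cH:4][cH:6]1`, C1 carries the ring oxygen, C6 carries the carbonyl carbon of the ring, and each of these two atoms bears one hydrogen. In the alkene `O=[N+]([O-])/[CH:7]=[CH:8]/C1CC1`, C7 carries the nitro group, C8 carries a cyclopropyl group, and each of these two atoms also bears one hydrogen.

As drawn, from left to right, this step is a Diels-Alder reaction of a 2-pyrone with an alkene.

What is each molecule? The pyrone is a six-membered ring of five carbons and one oxygen, and its carbonyl group and ring oxygen form a cyclic ester group. The alkene is drawn trans, with a nitro group at one end of its double bond and a three-membered carbon ring at the other. The product `O=C1O[C@@H:1]2[CH:9]=[CH:4][C@H:6]1[C@@H:7]([N+](=O)[O-])[C@@H:8]2C1CC1` is a single bicyclic molecule that holds every atom of both reactants.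

Which bonds are new? C6-C7 forms, joining the nitro-bearing carbon to the ring carbon beside the carbonyl carbon. C1-C8 forms, joining the cyclopropyl-bearing carbon to the ring carbon beside the ring oxygen.

Which bonds are gone? The drawing marks none as broken, and the change elsewhere is one of bond order. C7-C8 drops to a single bond. In the former pyrone ring, C9-C1 drops to a single bond, C6-C4 drops to a single bond, and C4-C9 rises to a double bond.

What does the product skeleton look like? C1 and C6 are its bridgeheads, linked by three bridges: C9 and C4, C8 and C7, and the ester oxygen with the carbonyl carbon. C1, C6, C7 and C8 are each drawn with a defined configuration.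

Electronic energies in the gas phase are used throughout; a reaction energy is the difference between the separate, relaxed molecules of the two sides; only the level of the energy changes: the geometries are those of B3LYP-D3(BJ)/def2-SVP.

For this step the calculation gives a reaction energy of -24.1 kcal/mol at B3LYP-D3(BJ)/def2-SVP and of -15.7 kcal/mol at B3LYP-D3(BJ)/def2-TZVP: a shift of +8.4 kcal/mol.

In this class, with 317 steps counted, the median shift is +7.0 kcal/mol and eight of ten fall between +6.2 kcal/mol and +8.4 kcal/mol; this step is among those counted and lies at the upper end of that span.

For a further step of this class, its reaction energy at B3LYP-D3(BJ)/def2-SVP plus 7.0 kcal/mol stands for the one at B3LYP-D3(BJ)/def2-TZVP, give or take 1.4 kcal/mol, as far as that span reaches from the median; it is the shift's spread that the margin measures: how near either level comes to the true value is another matter.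

Applied to this step, the rule turns -24.1 kcal/mol into -17.1 kcal/mol (plus 7.0 kcal/mol), against -15.7 kcal/mol at B3LYP-D3(BJ)/def2-TZVP; 1.4 kcal/mol apart, inside the margin. B3LYP-D3(BJ)/def2-TZVP puts this step's reaction energy too high: on the same geometries ωB97M-V/def2-TZVP gives -29.5 kcal/mol.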